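A: Start with the drawn reactant, `C1CO[CH:9]=[N:5]C1`. It is a six-membered ring. C9 carries H9, is double-bonded to N5 and single-bonded to the ring oxygen. On the other side of N5 comes a chain of three methylene groups that runs round to the oxygen.

B: And the product?

A: `C1C[O+]=[C-:9][NH:5]C1`. The ring stays closed and has the same six members. The former H9 now sits on N5. C9 is drawn with a negative formal charge and a double bond to the oxygen, which is drawn with the positive charge.

B: So the list of changes is short. C9-H9 breaks. N5-H9 forms. C9-N5 drops to a single bond.

A: Yes. C9 and N5 are direct neighbours, so H9 moves between adjacent atoms, and the reacting atoms H9, C9 and N5 make a ring of three at the transition state.

B: Then my questions. Where does H9 stand relative to C9 and N5 as it crosses? Where on the path does the transition state lie? How high is the barrier? Does the path have any intermediate stop?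

A: Two conventions come in here. On the energies, the level is B3LYP-D3(BJ)/def2-SVP in the gas phase and the energies are given in electronic energy, unless something else is named; a barrier is counted from the minimum at the reactant end of the path. On the bonds, the bond orders are of Wiberg's kind, in the IAO basis.

B: Take the stop question now.

A: According to the calculation, the path has a single stage.

B: Good. Now go to the reactant end of the bond-changing stretch. I want to see the distance from H9 to each of its two partners, and the energy there.

A: The calculation gives a point close to that end: 5% into the stretch of the path in which the bonds change, the electronic energy at B3LYP-D3(BJ)/def2-SVP in the gas phase stands at 54.4 kcal/mol above the minimum at the reactant end of the path; N5-H9 is 1.56 Å long (bond order 0.07), C9-H9 is 1.15 Å long (0.84).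

B: Next I would look at the top. The same two distances and the same two bond orders are what to watch, side by side.

A: As for its place, the transition state comes at 44% of the stretch of the path in which the bonds change. At that very point the calculation finds H9 between its two partners: 44% into the stretch of the path in which the bonds change, the electronic energy at B3LYP-D3(BJ)/def2-SVP in the gas phase stands at 75.2 kcal/mol above the minimum at the reactant end of the path; N5-H9 is 1.26 Å long (bond order 0.40), C9-H9 is 1.29 Å long (0.47).

B: How does the calculation classify that position?

A: By its own measure, judged by how far the bond changes have come, the transition state is central.

B: And when does each bond to H9 reach the midpoint of its change?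

A: For the bond to carbon, C9-H9 reaches half of its change at 45% of the stretch of the path in which the bonds change. For the bond to nitrogen, N5-H9 reaches half of its change at 49% of that stretch.

B: That leaves the height. State it as a barrier.

A: On the path itself the calculation gives a barrier of 75.2 kcal/mol in electronic energy above the minimum at the reactant end of the path at B3LYP-D3(BJ)/def2-SVP in the gas phase.

B: Is there a second energy evaluation on the same geometries?

A: There is, and it yields a barrier of 74.0 kcal/mol in electronic energy above the minimum at the reactant end of the path at ωB97M-V/def2-TZVP//B3LYP-D3(BJ)/def2-SVP in the gas phase.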